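The first thought on seeing `CO[C:5]1=[CH:7][C:6](=O)[C@@H:4]1C[Si](C)(C)C>>CO/[C:5]([CH:7]=[C:6]=O)=[CH:4]\C[Si](C)(C)C` is of a four-membered ring that has to open. As drawn, from left to right, this step is an electrocyclic ring opening of a cyclobutenone to a vinylketene.

The ring as drawn holds C4, C5, C7 and C6, with a methoxy group on C5, a carbonyl at C6 and a trimethylsilylmethyl group on C4. C6-C4 breaks, C6-C7 rises to a double bond, C5-C4 rises to a double bond, and C7-C5 drops to a single bond. What has to be known? How high the climb is, how long C6-C4 has become at the top of the path, and where on the path that top stands.

The forecaster reasoned that the bond would stretch while the groups on C4 twisted. It expected the bond to be partly broken at the top. The forecaster judged that two groups would ease the opening. The methoxy group on C5 was thought to donate into the pi system being rearranged. The carbon-silicon bond of the group on C4 was thought to feed the developing p orbital at C4 as that carbon turned. The forecaster expected a barrier brought down from that of a bare ring by both donors. The forecaster reasoned that opening the ring should release energy and that this should pull the transition state toward the reactant side. It also reasoned that the turning of the groups on C4 would hold it back from that side. It concluded that the transition state would stand central.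

How high, then, is the climb? For the numbers that answer this, the level is ωB97M-V/def2-TZVP//B3LYP-D3(BJ)/def2-SVP in the gas phase and the energies are given in free energy (harmonic, 1 M), unless something else is named; a barrier is counted from the reactant at its lowest located minimum. For this opening the calculation gives a barrier in free energy (harmonic, 1 M) above the reactant at its lowest located minimum at ωB97M-V/def2-TZVP//B3LYP-D3(BJ)/def2-SVP in the gas phase that comes to 24.5 kcal/mol. The blind forecast of 27.0 kcal/mol for the barrier in free energy (harmonic, 1 M) above the reactant at its lowest located minimum at ωB97M-V/def2-TZVP//B3LYP-D3(BJ)/def2-SVP in the gas phase was 2.5 kcal/mol too high.

And what lies at the end of the path? Next comes a reaction energy of 2.8 kcal/mol in free energy (harmonic, 1 M) between the separate, relaxed molecules of the two sides at ωB97M-V/def2-TZVP//B3LYP-D3(BJ)/def2-SVP in the gas phase. At this level the opening is uphill in free energy, so the forecaster's guess that it would release energy does not hold.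

Is one saddle point enough to link the two sides? The optimised structure has a single imaginary frequency of 462i cm-1, and the path has a single stage.

What does the breaking bond look like at that point? The path starts with a C6-C4 distance of 1.57 Å at the reactant end of the path and reaches a C6-C4 distance of 2.14 Å at the transition state. The forecast of 2.10 Å for C6-C4 was 0.04 Å too short, which counts as a hit.

A length alone leaves open how the other bonds stand, and that needs a measure: the bond orders are of Wiberg's kind, in the IAO basis and the charges are IAO charges, at B3LYP-D3(BJ)/def2-SVP. What do the two atoms of the breaking bond carry? They start with 0.37 e on C6 at the reactant end of the path and -0.15 e on C4. They then hold 0.38 e on C6 at the transition state and -0.23 e on C4.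

Now the four bonds. The breaking bond stands at a bond order of 0.41 for C6-C4, beside a bond order of 1.38 for C6-C7. The pair around C5 carries a bond order of 1.27 for C5-C4 and a bond order of 1.28 for C7-C5. C6-C4 has made 56% of its change in bond order. As to where the top of the path stands, the blind forecast that the transition state would be central holds: the transition state is central.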